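How high is the barrier when this alkyne meets this borane, and what margin goes with a further step of the same kind?

Start with the groups on the drawing: `COCC[C:4]#[CH:1].C1CO[BH:3]O1>>COCC/[CH:4]=[CH:1]/[B:3]1OCCO1`. The step drawn here, read from left to right, is a hydroboration of an alkyne by a free monomeric borane, boron and hydrogen adding to one side over four centres.

Take the alkyne first. C1 is its terminal carbon and bears one hydrogen. C4, the other carbon of the triple bond, bears a two-carbon chain that ends in a methoxy group. The borane is a five-membered ring of one boron, two oxygens and two carbons. Its boron, B3, has three neighbours as drawn: H3 and the two ring oxygens. C1-B3 forms, C4-H3 forms and B3-H3 breaks. New in the product: C1 bears the boron ring beside its hydrogen, C4 bears the former H3 beside the chain, and C1-C4, a triple bond in the alkyne, is a double bond, with ring and chain trans across it.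

The two barriers told here count from the separated molecules; in this class two molecules meet at the saddle point; all at B3LYP-D3(BJ)/def2-SVP in the gas phase, the geometries and harmonic frequencies too. To the electronic barrier is added the change in zero-point energy, the energy that a molecule's vibrations keep even at absolute zero. This step's barrier: 31.1 kcal/mol in electronic energy, 31.0 kcal/mol with zero-point energy; the correction is -0.1 kcal/mol. Over 76 counted steps of the class: a median correction of +1.8 kcal/mol, +0.1 kcal/mol to +2.2 kcal/mol for four in five; this step's correction lies under that range. To estimate a further step of this class, add 1.8 kcal/mol to its electronic barrier and expect to be within 1.7 kcal/mol, as for at least four in five counted steps. Here: 31.1 kcal/mol plus 1.8 kcal/mol makes 32.9 kcal/mol, against 31.0 kcal/mol computed: 1.9 kcal/mol apart, outside the margin.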